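Student: When this ketene and this alkyne meet, which bonds change, and in what order?

Tutor: Take it slowly, and start at the reactant end, with the two molecules as drawn: `O=[C:1]=[C:6](F)F.CC[C:2]#[C:7]CC#N>>CC[C:2]1=[C:7](CC#N)[C:6](F)(F)[C:1]1=O`. On the left, the ketene has a chain of three atoms: the oxygen, C1 and C6. C1 is double-bonded to the oxygen and to C6, and C6 carries two fluorine atoms. The alkyne has its triple bond between C2 and C7. C2 bears an ethyl group, and C7 bears a methylene group that ends in a cyano group. On the right stands a single molecule with a four-membered ring. That ring is made of C1, C2, C7 and C6: C1 keeps its oxygen, C6 keeps both fluorines, and the ethyl group and the chain with the cyano group stay on C2 and C7.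

As drawn, from left to right, this step is a [2+2] cycloaddition of a ketene with an alkyne to a cyclobutenone.

Reading the two sides against each other, two new bonds form: C6-C7 joins the carbon with the fluorines to one alkyne carbon, and C1-C2 joins the carbonyl carbon to the other. In the drawing, C6-C1 drops to a single bond, and C2-C7 goes from a triple bond to a double bond. What the drawing leaves open is how the path runs between the two sides.

Two conventions will help us walk it. What follows is electronic energy at B3LYP-D3(BJ)/def2-SVP in the gas phase, with each barrier counted from the complex of the two partners, wherever nothing else is named. By bond order is meant the Wiberg bond order in the IAO basis.

Now watch the pairs C6-C7 and C1-C2 in the calculation: once 2% of the stretch of the path in which the bonds change lies behind, the electronic energy at B3LYP-D3(BJ)/def2-SVP in the gas phase has come to 5.3 kcal/mol above the complex of the two partners; C6-C7 measures 2.91 Å (bond order 0.01), C1-C2 measures 2.39 Å (0.10).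

Where does the transition state lie? 19% of the stretch of the path in which the bonds change lies before the transition state. The climb to that saddle point comes out as a 9.5 kcal/mol barrier at B3LYP-D3(BJ)/def2-SVP in the gas phase, in electronic energy, above the complex of the two partners. Beside it stands a 12.6 kcal/mol barrier at ωB97M-V/def2-TZVP//B3LYP-D3(BJ)/def2-SVP in the gas phase, in electronic energy, above the complex of the two partners.

How far have the bond changes come at the transition state? Judged by how far the bond changes have come at the transition state, 24% on average (under 40% early, over 60% late), the transition state is early; the per cent of the stretch says where it lies on the way, which is another measure.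

Do C1-C2 and C6-C7 change together, or one after the other? Along the path C1-C2 changes before C6-C7.

At which point does each of the two new bonds reach the middle of its change? C1-C2 reaches half of its change at 22% of the stretch of the path in which the bonds change, and C6-C7 reaches half of its change at 63% of that stretch. The path runs in one stage.

Return now to the same two pairs, C6-C7 and C1-C2: once 50% of the stretch of the path in which the bonds change lies behind, the electronic energy at B3LYP-D3(BJ)/def2-SVP in the gas phase has come to 4.3 kcal/mol above the complex of the two partners; C6-C7 measures 2.44 Å (bond order 0.34), C1-C2 measures 1.57 Å (0.78).

From the point at 50% of that stretch the energy has 73.5 kcal/mol yet to fall to the minimum at the product end of the path. For the step as a whole, the calculation gives a -69.2 kcal/mol reaction energy at B3LYP-D3(BJ)/def2-SVP in the gas phase, in electronic energy, between the minima at the two ends of the path.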